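The bonds that must go in `COC[C:6]1=[C:7](Cl)[C@@H:4]2CC[C@H:8]1[C:3]2=[O:2]>>COC[C:6]1=[CH:8]CC[CH:4]=[C:7]1Cl.[C-:3]#[O+:2]` are C4-C3 and C8-C3. C4-C7 rises to a double bond, C6-C8 rises to a double bond, C7-C6 drops to a single bond, and C3-O2 rises to a triple bond. As drawn, from left to right, this step is a cheletropic loss of carbon monoxide from a cyclic ketone to a diene.

Reading the left side as drawn, the ketone carbon C3 is a one-atom bridge between C4 and C8. That bridge spans a six-membered ring holding the double bond between C6 and C7, with chlorine on C7 and the methoxymethyl group on C6. On the right side the six-membered ring remains, now with two double bonds, and carbon monoxide stands apart from it.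

The saddle point and the minima on both sides were optimised at B3LYP-D3(BJ)/def2-SVP, and every other level here is a single point on those structures. Two questions are open for a chemist weighing up this ketone. How high is the barrier to losing carbon monoxide? And how far does that figure differ from one level to the next?

One note on the energies: what follows is electronic energy at B3LYP-D3(BJ)/def2-SVP in the gas phase wherever nothing else is named, with each barrier counted from the reactant at its lowest located minimum. The ketone has to clear a 34.7 kcal/mol barrier in electronic energy above the reactant at its lowest located minimum at B3LYP-D3(BJ)/def2-SVP in the gas phase. On the same structures, the next level brings a 32.2 kcal/mol barrier in electronic energy above the reactant at its lowest located minimum at B3LYP-D3(BJ)/def2-TZVP//B3LYP-D3(BJ)/def2-SVP in the gas phase. After it comes a 39.2 kcal/mol barrier in electronic energy above the reactant at its lowest located minimum at PBE0-D3(BJ)/def2-TZVP//B3LYP-D3(BJ)/def2-SVP in the gas phase. The step then shows a 40.5 kcal/mol barrier in electronic energy above the reactant at its lowest located minimum at ωB97X-D/def2-TZVP//B3LYP-D3(BJ)/def2-SVP in the gas phase. The last level in this run gives a 35.8 kcal/mol barrier in electronic energy above the reactant at its lowest located minimum at M06-2X/6-311+G(d,p)//B3LYP-D3(BJ)/def2-SVP in the gas phase.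

Now the reaction energies, with the levels in that order. Losing carbon monoxide from the ketone carries a reaction energy in electronic energy between the separate, relaxed molecules of the two sides at B3LYP-D3(BJ)/def2-SVP in the gas phase that comes to 11.8 kcal/mol. The second level brings a reaction energy in electronic energy between the separate, relaxed molecules of the two sides at B3LYP-D3(BJ)/def2-TZVP//B3LYP-D3(BJ)/def2-SVP in the gas phase that comes to 6.3 kcal/mol. Third stands a reaction energy in electronic energy between the separate, relaxed molecules of the two sides at PBE0-D3(BJ)/def2-TZVP//B3LYP-D3(BJ)/def2-SVP in the gas phase that comes to 18.0 kcal/mol. Fourth comes a reaction energy in electronic energy between the separate, relaxed molecules of the two sides at ωB97X-D/def2-TZVP//B3LYP-D3(BJ)/def2-SVP in the gas phase that comes to 11.2 kcal/mol. The fifth level gives a reaction energy in electronic energy between the separate, relaxed molecules of the two sides at M06-2X/6-311+G(d,p)//B3LYP-D3(BJ)/def2-SVP in the gas phase that comes to 7.7 kcal/mol.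

Back to the barrier, with each level now put beside the level of the geometry. To begin, set against B3LYP-D3(BJ)/def2-SVP, B3LYP-D3(BJ)/def2-TZVP//B3LYP-D3(BJ)/def2-SVP lowers the barrier, counted from the reactant at its lowest located minimum, by 2.5 kcal/mol, both in electronic energy in the gas phase. Turning to the next level, set against B3LYP-D3(BJ)/def2-SVP, PBE0-D3(BJ)/def2-TZVP//B3LYP-D3(BJ)/def2-SVP raises the barrier, counted from the reactant at its lowest located minimum, by 4.5 kcal/mol, both in electronic energy in the gas phase. The one after that is similarly set out: set against B3LYP-D3(BJ)/def2-SVP, ωB97X-D/def2-TZVP//B3LYP-D3(BJ)/def2-SVP raises the barrier, counted from the reactant at its lowest located minimum, by 5.9 kcal/mol, both in electronic energy in the gas phase. Finally, set against B3LYP-D3(BJ)/def2-SVP, M06-2X/6-311+G(d,p)//B3LYP-D3(BJ)/def2-SVP raises the barrier, counted from the reactant at its lowest located minimum, by 1.1 kcal/mol, both in electronic energy in the gas phase.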